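`CC(C)O[CH:3]1[CH2:8][C:9](=O)[CH2:6]1>>CC(C)O[CH:3]=[CH2:6].O=[C:9]=[CH2:8]`

`O=[C:9]1[CH2:8][CH:3](Br)[CH2:6]1>>O=[C:9]=[CH2:8].Br[CH:3]=[CH2:6]`

The pair shown is made of two reactions of a single class: each time, from left to right as drawn, a [2+2] cycloreversion of a cyclobutanone to a ketene and an alkene.

The isopropoxy member and the bromo member share one ring skeleton: each left-hand side is a single molecule, a four-membered cyclic ketone bearing one group. The ring atoms are C3, C8, C9 and C6 in that sequence, and the carbonyl oxygen stands on C9. Each right-hand side holds two molecules, the ketene and an alkene. In both members C8-C3 and C6-C9 break, C8-C9 rises to a double bond in the ketene, and C3-C6 rises to a double bond in the alkene. The one group changed is the substituent on C3: an isopropoxy group, joined through its oxygen, in the isopropoxy member, and a bromine atom in the bromo member. On the left-hand side this group sits directly on C3, an atom whose bonds change. On the right-hand side it is bonded to C3 of the alkene, and the ketene carries no part of it.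

The structures of reactants and products were optimised once, at B3LYP-D3(BJ)/def2-SVP, and their harmonic frequencies come from that level too; a reaction energy is, for both members, the difference between the separate, relaxed molecules of the two sides, left-hand side subtracted from right-hand side; the four reaction energies are computed at B3LYP-D3(BJ)/def2-SVP for the gas phase; two reaction energies within 1.0 kcal/mol of each other are too close to call; otherwise the more negative one is named as the lower; the conditions behind a free energy are an ideal gas at 1 atm for each molecule, and 298.15 K; where one molecule becomes two, vibration is traded for the free motion of a further molecule, and the entropy so gained puts the reaction energy in free energy below the electronic one.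

In electronic energy the reaction energy of the isopropoxy member is 23.0 kcal/mol and that of the bromo member 27.7 kcal/mol, so that the isopropoxy member lies 4.7 kcal/mol lower.

Taken in free energy, the reaction energy is 7.7 kcal/mol in the isopropoxy member's case and 11.5 kcal/mol in the bromo member's: the isopropoxy member is lower in reaction energy by 3.8 kcal/mol.

The difference, the bromo member's reaction energy less the isopropoxy member's, is what a formal exchange would cost or give: the bromo member's reaction forwards together with the isopropoxy member's backwards.

The isopropoxy member's reaction energy shifts by -15.3 kcal/mol between electronic energy and free energy; the bromo member's shifts by -16.2 kcal/mol; the difference was +4.7 kcal/mol and becomes +3.8 kcal/mol: a change of 0.9 kcal/mol.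

For 49 counted pairs from 48 reactions of the class, the median shift of a reaction energy is 16.2 kcal/mol in size, the median change of a difference 0.4 kcal/mol; eight in ten differences change by 0.7 kcal/mol or less; for the 38 pairs that can be ranked in electronic energy, the ranking in free energy is the same in 38, reversed in none and too close to call in none; this pair is one of the pairs counted for the class.

In the case of one more pair from this class, the difference in electronic energy is kept as the estimate in free energy, with 0.7 kcal/mol either way covering eight cases out of ten; of the 38 ranked pairs the ranking survives in 38; single reaction energies are shifted at least twice as much, 16.2 kcal/mol against 0.4 kcal/mol in the median; agreement between the two settings is counted; the accuracy of the harmonic treatment is a separate matter.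

For this pair the rule is off by 0.9 kcal/mol, a miss outside the 0.7 kcal/mol that covers eight pairs in ten; in electronic energy as in free energy, the lower reaction energy belongs to the isopropoxy member.

How often such an estimate holds was counted on some computed cases of the class; for further cases it may hold less often.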